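Reacting atoms in `NC(=O)[CH:9]=[CH2:2].Fc1cc(F)cc([C:6](=[O:5])[O:7][OH:1])c1>>NC(=O)[C@H:9]1[CH2:2][O:1]1.Fc1cc(F)cc([C:6]([OH:5])=[O:7])c1`, group by group: C9 carries the amide group and one hydrogen, C2 is a methylene end with two hydrogens and no other group, and O1 sits between O7 and H1, while O7 is tied to the carbonyl carbon C6.

As drawn, from left to right, this step is an epoxidation of an alkene by a peracid (the Prilezhaev reaction).

Left side. The alkene is acrylamide, with its double bond between C2 and C9. The oxidant is a peroxy acid on an aryl ring with two fluorines, each meta to the ring carbon that bears C6. C6 holds O5 as its carbonyl oxygen and O7 as its singly bonded oxygen.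

Right side. One product is an epoxide, a three-membered ring of one oxygen and two carbons. Its ring atoms are C2, C9 and O1. The amide group is on C9, which is drawn as a stereocentre of one configuration, and C2 is the ring methylene. The other product is the carboxylic acid on the same difluorinated aryl ring, with the former H1 on O5.

New on the product side: C2-O1, C9-O1 and H1-O5. Gone: O1-O7 and O1-H1. O1 leaves O7 and passes to the two alkene carbons, and H1 leaves O1 and passes to O5. In the drawing, C2-C9 drops to a single bond, C6-O5 drops to a single bond, and O7-C6 rises to a double bond.

Reaction energies are differences between the separate, relaxed molecules of the two sides; only the level of the energy changes: the geometries are those of B3LYP-D3(BJ)/def2-SVP; all energies are electronic energies in the gas phase.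

At B3LYP-D3(BJ)/def2-SVP this step's reaction energy is -49.5 kcal/mol; at B3LYP-D3(BJ)/def2-TZVP it is -46.9 kcal/mol: a shift of +2.6 kcal/mol.

For this class (503 counted steps), the shift has its median at +2.8 kcal/mol; +2.3 kcal/mol to +3.4 kcal/mol holds eight of ten; among those counted, this step lies inside that span.

On a further step of the class, the class's rule gives its reaction energy at B3LYP-D3(BJ)/def2-TZVP as the one at B3LYP-D3(BJ)/def2-SVP plus 2.8 kcal/mol, allowing 0.6 kcal/mol, that span's farthest reach from its median; that margin is on the change of level alone.

This step by the rule: -49.5 kcal/mol plus 2.8 kcal/mol comes to -46.7 kcal/mol; at B3LYP-D3(BJ)/def2-TZVP the calculation gives -46.9 kcal/mol; 0.2 kcal/mol apart, inside the margin.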